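The reaction as drawn is `Fc1ccc(C[C:1]#[CH:6])cc1.C[S:8][OH:9]>>C[S@@:8]([C:1](Cc1ccc(F)cc1)=[CH2:6])=[O:9]`: C1 of the terminal alkyne bears a methylene group that links it to a para-fluorophenyl ring, and C6 at the chain end bears one hydrogen. As drawn, from left to right, this step is a syn addition of a sulfenic acid to an alkyne over five centres, giving the vinyl sulfoxide. In the sulfenic acid `C[S:8][OH:9]`, S8 carries a methyl group and O9, and O9 carries the hydrogen H9. The alkyne `[CH:6]#[C:1]Cc1ccc(F)cc1` offers the two carbons of its triple bond, C6-C1, as the atoms that receive the new bonds. Sulfur attaches at the internal carbon: the C1-S8 bond forms at the atom bearing the methylene group. Hydrogen H9 goes to the terminal carbon: the O9-H9 bond breaks and the C6-H9 bond forms. In the product `[CH2:6]=[C:1](Cc1ccc(F)cc1)[S@:8](C)=[O:9]`, C6-C1 is drawn as a double bond, C6 is a terminal carbon with two hydrogens, and C1 bears sulfur. S8 now carries three groups, the methyl group, C1 and the doubly bonded O9, and is drawn as a stereocentre. Gas phase, electronic energies, barriers from the separated molecules; the geometries come from B3LYP-D3(BJ)/def2-SVP. Between B3LYP-D3(BJ)/def2-SVP and ωB97M-V/def2-TZVP this step's barrier moves by +6.3 kcal/mol: from 3.7 kcal/mol to 10.0 kcal/mol. In its class the 338 steps computed alike have a median move of +6.1 kcal/mol; eight of ten are found in the span from +5.4 kcal/mol to +6.8 kcal/mol: this step lies inside that span. The barrier at ωB97M-V/def2-TZVP of a next step computed alike is estimated by its barrier at B3LYP-D3(BJ)/def2-SVP with the class's median added, give or take 0.7 kcal/mol: the sum lay that near in eight of ten or more of the steps counted. Left as it stands, this step's 3.7 kcal/mol at B3LYP-D3(BJ)/def2-SVP lies 6.3 kcal/mol from its barrier at ωB97M-V/def2-TZVP; with the median added the sum reads 9.8 kcal/mol and misses by 0.2 kcal/mol: within the allowance. This step belongs to the 338 steps counted.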